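I start at the reactant end, with every bond still as drawn. One partner is `C/[N+:8]([O-:9])=[CH:3]/C1CC1`. I read it atom by atom. N8 carries a methyl group and a formal positive charge. O9 sits on N8 and carries the formal negative charge. C3 is double-bonded to N8 and bears one hydrogen and a cyclopropyl group. The other partner is `FC(F)(F)[C:7]#[CH:5]`. C7 holds the trifluoromethyl group. C5 is the end of the triple bond that bears the hydrogen.

Now the product, `C[N:8]1[O:9][CH:5]=[C:7](C(F)(F)F)[C@H:3]1C1CC1`. I trace its ring: N8, O9, C5, C7, C3, and back to N8. Five atoms. I compare the two sides. C3-C7 forms. O9-C5 forms. Those are the two new bonds. C3-N8 drops to a single bond. C7-C5 was triple and is drawn double in the product. So C3 ends up joined to the carbon with the trifluoromethyl group, and O9 ends up joined to the carbon with the hydrogen. C3 becomes a stereocentre with four different neighbours.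

I write my questions down and leave them open. How many stages does the path have? Where on it does the transition state lie? How high is the top? How far has each new bond come at a given point?

I need conventions in place. For the energies, the level is B3LYP-D3(BJ)/def2-SVP in the gas phase and the energies are given in electronic energy, unless something else is named; a barrier is counted from the complex of the two partners. For the bonds, the bond orders are of Wiberg's kind, in the IAO basis.

Stages come up front. The calculation finds that the path has a single stage. The reacting atoms form a ring of five atoms at the transition state. I commit to that and walk.

I stop at a point near the start of the stretch and look at the two gaps between the partners, carbon to carbon and oxygen to carbon. 25% into the stretch of the path in which the bonds change, the electronic energy at B3LYP-D3(BJ)/def2-SVP in the gas phase stands at 9.4 kcal/mol above the complex of the two partners; C3-C7 is 2.51 Å long (bond order 0.12), O9-C5 is 2.19 Å long (0.20).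

Next question: where is the top? In the computed path, the transition state comes at 42% of the stretch of the path in which the bonds change. There is also a verdict by bond progress: judged by how far the bond changes have come, the transition state is early.

How high is it? The path's own top is a barrier of 11.6 kcal/mol in electronic energy above the complex of the two partners at B3LYP-D3(BJ)/def2-SVP in the gas phase. On the same geometries the second level returns a barrier of 13.7 kcal/mol in electronic energy above the complex of the two partners at ωB97M-V/def2-TZVP//B3LYP-D3(BJ)/def2-SVP in the gas phase.

Now the crossing marks of the two new bonds, each taken alone. For the carbon-carbon bond, C3-C7 is half changed at 58% of the stretch of the path in which the bonds change. For the oxygen-carbon bond, O9-C5 is half changed at 56% of that stretch. I leave these two statements as they stand.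

What remains is the product end. There I look at the same two contacts again, now as ring bonds, and at where the energy has arrived. 99% into the stretch of the path in which the bonds change, the electronic energy at B3LYP-D3(BJ)/def2-SVP in the gas phase stands at 34.7 kcal/mol below the complex of the two partners; C3-C7 is 1.60 Å long (bond order 0.93), O9-C5 is 1.39 Å long (1.07).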